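`c1ccc(C[N:1]=[N+:2]=[N-:7])cc1.COC[CH:6]=[CH2:9]`

Which bonds have to be made, and which broken, among N1, C6, N7 and C9 in this reaction: `c1ccc(C[N:1]=[N+:2]=[N-:7])cc1.COC[CH:6]=[CH2:9]>>COC[C@H:6]1[N:1](Cc2ccccc2)[N:2]=[N:7][CH2:9]1`?

As drawn, from left to right, this step is a 1,3-dipolar cycloaddition of an azide to an alkene.

You have two molecules on the left. One is benzyl azide: a benzyl group stands on N1, and the three nitrogens run in an unbranched chain N1, N2, N7, with a formal positive charge on N2 and a formal negative charge on N7. The other is allyl methyl ether, with its double bond between C6 and C9; C6 carries a methoxymethyl group and C9 is the methylene end. On the right you have one molecule, built on a five-membered ring. How many ring atoms come from each molecule on the left? Three come from the azide and two from the alkene. What is new on the product side? N1-C6 forms and N7-C9 forms, which makes two new bonds. Which end pairs with which? The benzyl-bearing N1 is bonded to the substituted carbon C6, and the bare terminal N7 to the methylene carbon C9. And what is broken? As drawn, no two atoms part company. N1-N2 drops to a single bond, and C6-C9 drops to a single bond. The one double bond of the ring lies between N2 and N7, and the product carries no formal charges. C6 is drawn as a stereocentre with one configuration.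

Both reaction energies are differences between the separate, relaxed molecules of the two sides, product side less reactant side; energies, geometries and harmonic frequencies alike come from B3LYP-D3(BJ)/def2-SVP, gas phase; in this class two molecules become one; free energies are for ideal gases at 298.15 K, each species at 1 atm. The electronic reaction energy of this step, -33.5 kcal/mol, becomes -14.9 kcal/mol in free energy: the correction amounts to +18.6 kcal/mol. +15.2 kcal/mol is the entropy term by itself: two freely moving molecules have become one, which trades translation and rotation for vibration; zero-point energy and thermal enthalpy make up the other +3.4 kcal/mol of the correction. For the 22,021 computed steps of whatever class in which two molecules become one, the largest with 28 non-hydrogen atoms, around a median of +18.1 kcal/mol, four in five of the corrections lie from +16.1 kcal/mol to +19.7 kcal/mol; for a similar step of a class not counted here: add 18.1 kcal/mol to its electronic reaction energy; margin 2.0 kcal/mol. That margin comes from the classes counted, most of them cycloadditions, and does not hold for every class: many steps that join two molecules add only about 15 kcal/mol. The 636 steps counted for this class have their median correction at +17.5 kcal/mol, and four in five of the corrections lie between +16.6 kcal/mol and +18.5 kcal/mol; this step lies over that range. The finer rule puts the reaction energy in free energy of a further step of the class at its electronic reaction energy plus 17.5 kcal/mol, margin 1.0 kcal/mol, as far as that range reaches from the median; a margin here is on the correction alone, not on the reaction energy's own accuracy. On this step the coarser rule gives -15.4 kcal/mol against -14.9 kcal/mol computed: 0.5 kcal/mol apart, inside the coarser rule's margin of 2.0 kcal/mol. With the class's median instead, -33.5 kcal/mol plus 17.5 kcal/mol makes -16.0 kcal/mol, 1.1 kcal/mol away from the computed -14.9 kcal/mol, outside the class's margin of 1.0 kcal/mol; the nearer estimate is the coarser one.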